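`C/[N+:3]([CH2-:8])=[CH:5]/C#N.C[CH:2]=[CH2:7]`

To see which bonds have to be made and which have to give way among C5, C7, C8 and C2, I start from the drawn reaction: `C/[N+:3]([CH2-:8])=[CH:5]/C#N.C[CH:2]=[CH2:7]>>C[N:3]1[CH2:8][C@H:2](C)[CH2:7][C@@H:5]1C#N`. As drawn, from left to right, this step is a 1,3-dipolar cycloaddition of an azomethine ylide to an alkene.

Reading the scheme from left to right, the new bonds are C5-C7 and C8-C2. Two bonds form, each joining one carbon of the ylide to one carbon of the alkene. C7-C2 drops to a single bond, and so does N3-C5. Nothing is drawn as breaking: no atom or group leaves, and every atom on the left turns up on the right.

Now the partners, group by group. The ylide is `C/[N+:3]([CH2-:8])=[CH:5]/C#N`. Its central atom is N3, which carries the formal positive charge and a methyl group. On one side N3 is double bonded to C5, a carbon with one hydrogen and a cyano group. On the other side it is joined to C8, a methylene end with the formal negative charge. The alkene is propene, `C[CH:2]=[CH2:7]`. C2 holds the methyl group and one hydrogen, and C7 is the methylene end with two hydrogens.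

The pairing as drawn puts the cyano-bearing carbon C5 on the methylene end C7, and the methylene end C8 on the methyl-bearing carbon C2.

The product, `C[C@@H:2]1[CH2:7][C@H:5](C#N)[N:3](C)[CH2:8]1`, is a saturated five-membered ring with one nitrogen and four carbons. Walking round it from N3, the atoms come in the order C8, C2, C7, C5, and back to N3. N3 is now a neutral amine nitrogen with its methyl group. C5 has its cyano group and one hydrogen, C2 its methyl group and one hydrogen, and C7 stands between those two carbons. C5 and C2 are the two stereocentres, each drawn with a fixed configuration. The transition state of this step is the exo one.

How far along the road from the two partners to this ring does the saddle point stand, and where does that place this step among others of its class?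

At B3LYP-D3(BJ)/def2-SVP in the gas phase: electronic energies, counted from the complex of the two partners; a bond's progress is the share made of its change in Wiberg bond order between the path's two ends. The step has a barrier of 6.4 kcal/mol and a reaction energy of -47.1 kcal/mol. The saddle point has C5-C7 at 2.48 Å (bond order 0.25) and C8-C2 at 2.31 Å (bond order 0.32). 28%: so far, on the mean, the two forming bonds have come at the saddle point; over 258 steps of the class, computed alike, the median is 27%, and the middle eight tenths run from 20% to 30%: this step lies inside that span. Cut in two at their median reaction energy, -43.0 kcal/mol, these steps part so: the more downhill half has its saddle points at a median of 26%, the other half at 27%: in this class the two halves do not part clearly; this step is of the more downhill half. From class to class: of the 87 classes computed alike, the third whose median reaction energies are the most downhill (-107.9 kcal/mol to -31.5 kcal/mol) has its classes' saddle points at a median of 27%, the middle third 39%, the third at the uphill end (-9.5 kcal/mol to +39.7 kcal/mol) 51%; this step's class, at -43.0 kcal/mol, is of the first third; for related steps textbooks know this direction, the more downhill the earlier the saddle point, as the Hammond postulate. On the same geometries the more reliable ωB97M-V/def2-TZVP puts this step's reaction energy about 7 kcal/mol lower than B3LYP-D3(BJ)/def2-SVP does, which would make it about -54 kcal/mol. At ωB97M-V/def2-TZVP the median reaction energy for this step's class would be about -52 kcal/mol in place of -43.0 kcal/mol.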